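`C/[CH:8]=[NH+:1]\[O-:2].C[N:7]=[C:5]=O`

Bonds to keep straight: C8-C5 forms and N7-O2 forms. Nothing on the list breaks outright. C8-N1, drawn double in `C/[CH:8]=[NH+:1]\[O-:2]`, drops to a single bond, and N7-C5, drawn double in `C[N:7]=[C:5]=O`, drops to a single bond as well.

Reading the structures: in the one reactant, C8 carries a methyl group and a hydrogen, N1 has the formal positive charge and a hydrogen, and O2 has the formal negative charge. In the other reactant, N7 carries a methyl group and C5 is the central carbon, which keeps its oxygen as a carbonyl group in the product. The chain C8, N1, O2 joins at its two ends to C5 and N7, so a ring closes. The product `C[N:7]1[O:2][NH:1][CH:8](C)[C:5]1=O` is a five-membered ring as drawn. Whole reaction for reference: `C/[CH:8]=[NH+:1]\[O-:2].C[N:7]=[C:5]=O>>C[N:7]1[O:2][NH:1][CH:8](C)[C:5]1=O`.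

Geometries of the saddle point and of the minima on both sides come from B3LYP-D3(BJ)/def2-SVP in the gas phase. The other levels are single points on those structures.

Questions for myself. How high is the barrier? How far does the number differ once the level is changed?

Convention before any energy: unless something else is named, an energy here is an electronic energy at B3LYP-D3(BJ)/def2-SVP in the gas phase, and a barrier is counted from the separated molecules.

Shifts before absolute values. For the one single-point level, in electronic energy in the gas phase, the change from B3LYP-D3(BJ)/def2-SVP to M06-2X/def2-TZVP//B3LYP-D3(BJ)/def2-SVP raises the barrier, counted from the separated molecules, by 10.0 kcal/mol. For the other single-point level, in electronic energy in the gas phase, the change from B3LYP-D3(BJ)/def2-SVP to ωB97M-V/def2-TZVP//B3LYP-D3(BJ)/def2-SVP raises the barrier, counted from the separated molecules, by 6.8 kcal/mol.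

Now the barriers themselves, same order of levels: keeping the structures of the saddle point and of the minima on both sides as B3LYP-D3(BJ)/def2-SVP gave them, the barrier in electronic energy above the separated molecules in the gas phase is 31.8 kcal/mol at B3LYP-D3(BJ)/def2-SVP, 41.8 kcal/mol at M06-2X/def2-TZVP and 38.6 kcal/mol at ωB97M-V/def2-TZVP.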